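One place changes in this series: the group on the methylene carbon next to the triple bond of the alkyne. Five groups are tried there: 3-furyl in `C#CCc1ccoc1`, methoxycarbonyloxy in `C#CCOC(=O)OC`, methoxymethyl in `C#CCCOC`, propyl in `C#CCCCC` and oxazol-2-yl in `C#CCc1ncco1`. Everything else stays put: each alkyne has a terminal triple bond, and each meets the same partner, `[CH2-]/[N+](C)=C/C`.

The 3-furyl member shows what all five do: `C/[N+:1]([CH2-:6])=[CH:8]\C.c1cc(C[C:4]#[CH:3])co1>>C[N:1]1[CH2:6][CH:3]=[C:4](Cc2ccoc2)[C@H:8]1C`. Read the partner atom by atom. C6 is a methylene carbon with a negative charge. It is bonded to N1, which carries the positive charge, a methyl group and a double bond to C8. C8 has a methyl group of its own.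

On the alkyne, C3 is the terminal carbon with its hydrogen, and C4 is the inner carbon. Two bonds form: C8-C4 and C6-C3. The ring of the product holds five atoms: N1, C6, C3, C4 and C8. In that ring, C8-N1 drops to a single bond, and C4-C3 goes from triple to double. At the transition state the reacting atoms form a ring of five atoms in all five members.

The varied group touches none of these atoms. A methylene carbon stands between it and C4, and that carbon ends up as a side chain on the new ring.

As drawn, the five groups fall into three kinds. The 3-furyl and oxazol-2-yl groups are rings of five atoms, joined to the methylene carbon through a ring carbon. The oxazol-2-yl ring holds a nitrogen and an oxygen, and the 3-furyl ring holds an oxygen alone. The propyl and methoxymethyl groups are open chains, joined through a carbon, and the methoxymethyl chain has an oxygen at the spot where the propyl chain has a carbon. The methoxycarbonyloxy group stands by itself: an oxygen joins it to the methylene carbon, and that oxygen leads on to a carbonyl carbon.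

Three things are open. How high is the barrier for each group? How far have the new bonds come at the transition state, and what charge sits on the alkyne end? And does the reaction energy move along with the barrier?

The setting, unless another is named: electronic energy, ωB97M-V/def2-TZVP//B3LYP-D3(BJ)/def2-SVP, the gas phase, with a barrier measured from the separated molecules. In rising order of the barrier in electronic energy above the separated molecules at ωB97M-V/def2-TZVP//B3LYP-D3(BJ)/def2-SVP in the gas phase: the methoxycarbonyloxy member, -5.0 kcal/mol; the oxazol-2-yl member, -3.9 kcal/mol; the 3-furyl member, -2.6 kcal/mol; the methoxymethyl member, -1.4 kcal/mol, and the propyl member, -0.9 kcal/mol, about the same. The five members cover a range of 4.1 kcal/mol between the lowest and the highest value of the barrier in electronic energy above the separated molecules at ωB97M-V/def2-TZVP//B3LYP-D3(BJ)/def2-SVP in the gas phase in the series.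

Next, the transition state itself. By bond order is meant the Wiberg bond order in the IAO basis, by charge the IAO charge, at B3LYP-D3(BJ)/def2-SVP. The transition state is early in all five members.

How far has each new bond come, C8-C4 on one side and C6-C3 on the other? C8-C4 has covered 12% of the way to its product bond order at the transition state of the methoxycarbonyloxy member, while C6-C3 has covered 15% of the way to its product bond order. At the transition state of the methoxycarbonyloxy member, C6-C3 and C8-C4 are about equally far along. One of the ring groups gives the next pair: C8-C4 has covered 14% of the way to its product bond order at the transition state of the oxazol-2-yl member, while C6-C3 has covered 16% of the way to its product bond order. Among the open chains, C8-C4 has covered 15% of the way to its product bond order at the transition state of the propyl member, while C6-C3 has covered 16% of the way to its product bond order. C6-C3 and C8-C4 are about equally far along at the transition state of the propyl member, and C6-C3 and C8-C4 are about equally far along at the transition state of the oxazol-2-yl member.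

What charge does the terminal alkyne carbon carry at this point? Across three of the alkynes the calculation has -0.22 e on C3 at the transition state of the methoxycarbonyloxy member, -0.24 e on C3 at the transition state of the oxazol-2-yl member and -0.26 e on C3 at the transition state of the 3-furyl member. The remaining two carry -0.26 e on C3 at the transition state of the methoxymethyl member and -0.27 e on C3 at the transition state of the propyl member.

Now the whole reaction, from the two separate molecules to the finished ring. Closing the ring with the oxygen-linked group gives a reaction energy for the methoxycarbonyloxy member of -94.6 kcal/mol in electronic energy between the separate, relaxed molecules of the two sides at ωB97M-V/def2-TZVP//B3LYP-D3(BJ)/def2-SVP in the gas phase. The ring groups come next, with a reaction energy for the oxazol-2-yl member of -93.6 kcal/mol in electronic energy between the separate, relaxed molecules of the two sides at ωB97M-V/def2-TZVP//B3LYP-D3(BJ)/def2-SVP in the gas phase. Beside it stands a reaction energy for the 3-furyl member of -93.5 kcal/mol in electronic energy between the separate, relaxed molecules of the two sides at ωB97M-V/def2-TZVP//B3LYP-D3(BJ)/def2-SVP in the gas phase. Among the open chains, the calculation puts a reaction energy for the methoxymethyl member of -91.6 kcal/mol in electronic energy between the separate, relaxed molecules of the two sides at ωB97M-V/def2-TZVP//B3LYP-D3(BJ)/def2-SVP in the gas phase. The remaining alkyne shows a reaction energy for the propyl member of -91.4 kcal/mol in electronic energy between the separate, relaxed molecules of the two sides at ωB97M-V/def2-TZVP//B3LYP-D3(BJ)/def2-SVP in the gas phase.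

Does the reaction energy go along with the barrier here?

Among the five members, in every pair that differs in both, the lower barrier in electronic energy above the separated molecules at ωB97M-V/def2-TZVP//B3LYP-D3(BJ)/def2-SVP in the gas phase goes with the lower reaction energy between the separate, relaxed molecules of the two sides; in two further pairs the barrier differs though the reaction energy does not.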